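Both reactions start from `N#CC[C:3](CC#N)=[S+:8][O-:7]`, in which C3 carries two cyanomethyl arms and is double-bonded to S8, and S8 in turn bears O7. The second molecule is a terminal alkyne: `[CH:2]#[C:6]C(F)(F)F` in the trifluoromethyl member and `[CH:2]#[C:6]c1ncco1` in the oxazol-2-yl member. C2 is the terminal carbon with its hydrogen, and the group that varies stands on C6. C3-C6 forms at that carbon and O7-C2 forms at its neighbour, closing the five-membered ring of the product, `N#CCC1(CC#N)SOC=C1C(F)(F)F` or `N#CCC1(CC#N)SOC=C1c1ncco1`. The one change sits directly on an atom that gains a bond.

The forecaster reasoned that the two cyanomethyl arms would drain electron density from the unit of C3, S8 and O7. The alkyne would then be asked to act mainly as the electron-donating partner, with O7 leading the attack on C2. Whatever partial charge built up should then sit on C6, where the group stands. The forecaster thought that the trifluoromethyl group could help such a centre only through inductive pull, and that it would strip density from the alkyne. The forecaster argued that the oxazol-2-yl ring could accept charge at C6 by conjugation, and that both frontier interactions would improve. The forecaster concluded that the oxazol-2-yl member would have the lower barrier, and it guessed a size for the gap as well.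

Unless something else is named, an energy here is an electronic energy at ωB97M-V/def2-TZVP on geometries from B3LYP-D3(BJ)/def2-SVP in the gas phase, and a barrier is counted from the separated molecules. The blind forecast that the oxazol-2-yl member would have the lower barrier holds: the barrier in electronic energy above the separated molecules at ωB97M-V/def2-TZVP//B3LYP-D3(BJ)/def2-SVP in the gas phase for the trifluoromethyl member, 19.2 kcal/mol, is higher than that for the oxazol-2-yl member, 17.3 kcal/mol. For the size of the effect, the barrier in electronic energy above the separated molecules at ωB97M-V/def2-TZVP//B3LYP-D3(BJ)/def2-SVP in the gas phase of the oxazol-2-yl member lies 1.9 kcal/mol below that of the trifluoromethyl member. The blind forecast of 2.0 kcal/mol for the gap by which the oxazol-2-yl member would lie below the other, both barriers taken in electronic energy above the separated molecules at ωB97M-V/def2-TZVP//B3LYP-D3(BJ)/def2-SVP in the gas phase, came out 0.1 kcal/mol too large, which counts as a hit.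

In each member the reacting atoms form a ring of five atoms at the transition state. Charges are IAO charges and bond orders are Wiberg bond orders in the IAO basis, at B3LYP-D3(BJ)/def2-SVP. The bond to ask about is C3-C6, at the carbon that bears the group, and beside it stands O7-C2. At the transition state of the trifluoromethyl member, O7-C2 and C3-C6 are about equally far along, and O7-C2 and C3-C6 are about equally far along at the transition state of the oxazol-2-yl member. Along the path as a whole, the transition state is early in both members. How evenly do the two new bonds change within each member? The synchronicity at the transition state of the trifluoromethyl member, 0.98, is larger than that at the transition state of the oxazol-2-yl member, 0.92. For the overall progress of these bonds and the remaining reacting atoms, the two members are about the same in the mean share of their change in bond order that the two forming bonds have made, the charge on C3, the charge on O7 and the charge on C2, all at the transition state. On C6 itself, the charge on C6 at the transition state of the oxazol-2-yl member, -0.14 e, is more positive than that at the transition state of the trifluoromethyl member, -0.17 e.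

At the end of the step stands the ring, and the reaction energy in electronic energy between the separate, relaxed molecules of the two sides at ωB97M-V/def2-TZVP//B3LYP-D3(BJ)/def2-SVP in the gas phase for the trifluoromethyl member, -59.6 kcal/mol, is higher than that for the oxazol-2-yl member, -61.5 kcal/mol. The barriers can also be taken from the method that gave the geometries, and there the barrier in electronic energy above the separated molecules at B3LYP-D3(BJ)/def2-SVP in the gas phase for the trifluoromethyl member, 7.9 kcal/mol, is higher than that for the oxazol-2-yl member, 5.9 kcal/mol.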